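Bonds to make and break in `O=[C:5](CO)[C:4]#[N:9]>>O=[C:5](CO)[N+:9]#[C-:4]`: C5-N9 forms, C5-C4 breaks. The steps classed with this one are steps that start from one molecule, taken from two public data sets and computed anew; they share one pattern of bonds with it: a carbon-nitrogen bond forms and a carbon-carbon bond breaks. In the steps of one class the same bonds change and the same ones share an atom; the members have at most 10 non-hydrogen atoms.

The reactant is hydroxyacetyl cyanide, with six non-hydrogen atoms, three of them carbon. C5 is its carbonyl carbon: it carries the doubly bonded oxygen, a hydroxymethyl group and C4. C4 is the carbon of a cyano group, bonded to C5 on one side and triply to N9 on the other, and N9 is the terminal atom, with nothing beyond it. Neither C4 nor N9 carries a formal charge in the drawing. This is one molecule turning into an isomer, with the same atoms on both sides of the arrow. The cyano unit changes the end by which it is attached to C5. At the saddle point C4, C5 and N9 form a ring of three atoms. The product, hydroxyacetyl isocyanide, has the new C5-N9 bond: N9 now stands between C5 and C4 and bears a formal positive charge, and C4, now the terminal atom, bears a formal negative charge and has no bond to C5.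

Geometries from B3LYP-D3(BJ)/def2-SVP; on them electronic energies in the gas phase, barriers from the minimum at the reactant end of the path. From M06-2X/def2-TZVP to ωB97M-V/def2-TZVP this step's barrier goes from 41.4 kcal/mol to 40.9 kcal/mol: by -0.5 kcal/mol. Its class, 297 steps computed alike, has a median of -0.6 kcal/mol for that change, with eight of ten from -1.4 kcal/mol to +2.3 kcal/mol: this step lies inside that span. The class's median move, -0.6 kcal/mol, is smaller than the allowance, so it is the allowance that counts; take the barrier at M06-2X/def2-TZVP of a next step computed alike and add the median of its class; the barrier at ωB97M-V/def2-TZVP should lie within 2.9 kcal/mol of that: it held in eight of ten or more of these steps. This step's own barriers, 41.4 kcal/mol at M06-2X/def2-TZVP and 40.9 kcal/mol at ωB97M-V/def2-TZVP, differ by 0.5 kcal/mol; once the median is added the distance is 0.1 kcal/mol (the sum: 40.8 kcal/mol): within the allowance. The 297 steps counted include this step.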